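`Brc1ccc(/[CH:2]=[CH:8]\[O:1][CH2:3][CH:9]=[CH2:4])cc1`

Let us draw the ring of atoms in which the bonds change: O1, C3, C9, C4, C2, C8, and back to O1. In the starting ether `Brc1ccc(/[CH:2]=[CH:8]\[O:1][CH2:3][CH:9]=[CH2:4])cc1` five of these links already exist, and the gap lies between C2 and C4. C2 carries the bromophenyl group and is doubly bonded to C8; C8 is bonded to O1; O1 holds the allyl chain through C3; C9 and C4 make up the terminal alkene.

Now we push the bonds round. C2-C4 forms. O1-C3 breaks. C8-O1 rises to a double bond, and that gives us the aldehyde. C3-C9 rises to a double bond, which makes C3 the new terminal methylene. C2-C8 drops to a single bond, and C9-C4 drops to a single bond. What we end with is `Brc1ccc([C@H:2]([CH2:4][CH:9]=[CH2:3])[CH:8]=[O:1])cc1`, with C2 now a stereocentre bearing the aryl ring, the formyl group and the allyl chain. One bond forms and one bond breaks, all in the same step.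

At the saddle point the reacting atoms form a ring of six atoms, and the optimised structure has it as a boat. The geometries of this saddle point and of the minima on both sides come from B3LYP-D3(BJ)/def2-SVP in the gas phase; every other level we bring in is a single point on those geometries.

So here are the questions we put on the board. How high is the barrier at the geometry's own level? What do the other levels give for it? How does the reaction energy come out from level to level? And by how much does each level shift the barrier against the geometry's own?

Before we write any energy, the convention: unless something else is named, an energy here is an electronic energy at B3LYP-D3(BJ)/def2-SVP in the gas phase, and a barrier is counted from the reactant at its lowest located minimum.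

For the barriers, keeping the structures of the saddle point and of the minima on both sides as B3LYP-D3(BJ)/def2-SVP gave them, the barrier in electronic energy above the reactant at its lowest located minimum in the gas phase is 28.4 kcal/mol at B3LYP-D3(BJ)/def2-SVP, 31.2 kcal/mol at B3LYP/6-31G(d), 36.9 kcal/mol at M06-2X/def2-TZVP, 36.3 kcal/mol at ωB97X-D/def2-SVP and 35.0 kcal/mol at ωB97X-D/def2-TZVP.

Next to them we write the reaction energies. At the geometry's own level the step has a -12.8 kcal/mol reaction energy in electronic energy between the separate, relaxed molecules of the two sides at B3LYP-D3(BJ)/def2-SVP in the gas phase. The next entry is a -10.7 kcal/mol reaction energy in electronic energy between the separate, relaxed molecules of the two sides at B3LYP/6-31G(d)//B3LYP-D3(BJ)/def2-SVP in the gas phase. Then we have a -12.7 kcal/mol reaction energy in electronic energy between the separate, relaxed molecules of the two sides at M06-2X/def2-TZVP//B3LYP-D3(BJ)/def2-SVP in the gas phase. With the remaining two levels we find a -15.9 kcal/mol reaction energy in electronic energy between the separate, relaxed molecules of the two sides at ωB97X-D/def2-SVP//B3LYP-D3(BJ)/def2-SVP in the gas phase and a -15.7 kcal/mol reaction energy in electronic energy between the separate, relaxed molecules of the two sides at ωB97X-D/def2-TZVP//B3LYP-D3(BJ)/def2-SVP in the gas phase.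

Now the shifts, in the same order of levels. Going from B3LYP-D3(BJ)/def2-SVP to B3LYP/6-31G(d)//B3LYP-D3(BJ)/def2-SVP, in electronic energy in the gas phase, raises the barrier, counted from the reactant at its lowest located minimum, by 2.7 kcal/mol. Going from B3LYP-D3(BJ)/def2-SVP to M06-2X/def2-TZVP//B3LYP-D3(BJ)/def2-SVP, in electronic energy in the gas phase, raises the barrier, counted from the reactant at its lowest located minimum, by 8.4 kcal/mol. Going from B3LYP-D3(BJ)/def2-SVP to ωB97X-D/def2-SVP//B3LYP-D3(BJ)/def2-SVP, in electronic energy in the gas phase, raises the barrier, counted from the reactant at its lowest located minimum, by 7.8 kcal/mol. Going from B3LYP-D3(BJ)/def2-SVP to ωB97X-D/def2-TZVP//B3LYP-D3(BJ)/def2-SVP, in electronic energy in the gas phase, raises the barrier, counted from the reactant at its lowest located minimum, by 6.5 kcal/mol.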